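`[CH:8]#[N+:6][O-:5].CC(C)N(C)[C:7]#[N:4]`

What does putting a methyl group on C8, in place of hydrogen, do to this ring closure? The hydrogen member as drawn: `[CH:8]#[N+:6][O-:5].CC(C)N(C)[C:7]#[N:4]>>CC(C)N(C)[c:7]1[o:5][n:6][cH:8][n:4]1`. The methyl member takes `CC#[N+][O-]` as partner for the same `CC(C)N(C)C#N` and gives `Cc1noc(N(C)C(C)C)n1`.

Reading the drawing: C8 carries the triple bond to N6, and N6 carries O5. The cyano group of the other molecule supplies C7 and N4, and C7 also holds the amine nitrogen with its methyl and isopropyl groups. Two bonds form, C8-N4 and O5-C7. These close a ring of five atoms: O5, N6, C8, N4 and C7. Note to self: the varied group sits directly on C8, an atom that gains a bond. O5, the atom at the other end of that molecule, is two bonds away from C8 through N6. Nothing else differs between the members.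

Open points. How high is each barrier? Does the charge at C8 and at its new partner N4 differ between the members? Do O5 and C7, away from the group, feel anything? How evenly do the two new bonds change, and where does the step end?

Barriers come next. The convention for every energy in these notes: barriers are counted from the separated molecules; unless something else is named they are given in electronic energy, in the gas phase, at ωB97M-V/def2-TZVP//B3LYP-D3(BJ)/def2-SVP. In the calculation, from the hydrogen member to the methyl member the barrier in electronic energy above the separated molecules at ωB97M-V/def2-TZVP//B3LYP-D3(BJ)/def2-SVP in the gas phase goes down by 2.9 kcal/mol, from 14.8 kcal/mol to 11.9 kcal/mol.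

Now the two transition states, each with the reacting atoms in a ring of five. The convention for charges and progress: the bond orders are of Wiberg's kind, in the IAO basis and the charges are IAO charges, at B3LYP-D3(BJ)/def2-SVP. The group sits on C8. The bond to take up now is C8-N4, beginning at its carbon end. The charge on C8 at the transition state of the hydrogen member, -0.05 e, is more negative than that at the transition state of the methyl member, 0.13 e. Its nitrogen end comes next: the charge on N4 at the transition state of the hydrogen member, -0.32 e, is more positive than that at the transition state of the methyl member, -0.35 e.

O5-C7 is the other new bond. Turning to the atoms of that bond, the two members are about the same in the mean share of their change in bond order that the two forming bonds have made, the charge on O5 and the charge on C7, all at the transition state.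

How evenly do the two new bonds change in each member? The synchronicity at the transition state of the methyl member, 0.78, is larger than that at the transition state of the hydrogen member, 0.66. And where on the path do these saddle points stand? The transition state is early in both members.

The step ends in the finished ring, `CC(C)N(C)c1ncno1` for hydrogen and `Cc1noc(N(C)C(C)C)n1` for methyl. In the calculation, the reaction energy in electronic energy between the separate, relaxed molecules of the two sides at ωB97M-V/def2-TZVP//B3LYP-D3(BJ)/def2-SVP in the gas phase for the hydrogen member, -66.9 kcal/mol, and that for the methyl member, -67.7 kcal/mol, are about the same.

The calculation also offers a second pair of barriers: the barrier in electronic energy above the separated molecules at B3LYP-D3(BJ)/def2-SVP in the gas phase for the hydrogen member, 10.4 kcal/mol, is higher than that for the methyl member, 8.4 kcal/mol.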